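The groups next to the metal come first, and you read them off this step: `[Rh+2:2]<-1<-2<-3<-4([O:1]C(C)=[O:6])(<-[n:5]5c(CC)nc(NCc6ccc(OC)cc6)c(NC=O)c5-c5[cH:4]cco5)<-[cH]5[cH]4[cH]3[cH-]1[cH]52>>[Rh+2:2]1<-2<-3<-4<-5(<-[O:1]=C(C)[OH:6])(<-[n:5]6c(nc(c(NC=O)c6-c6occ[c:4]61)NCc1ccc(OC)cc1)CC)<-[cH]1[cH]5[cH]4[cH-]2[cH]13`

What sits on the rhodium? At the start Rh2 bears cyclopentadienyl and acetate. The acetate reaches Rh2 through O1, and its other oxygen, O6, hangs at the far end of that group. The pyrimidine ring lends N5 to Rh2, with an ethyl group on the carbon beside that nitrogen. The same ring carries a formamide group, an amine bearing a methoxybenzyl group, and the furan ring, whose carbon C4 holds H4. At the start C4 is within reach of Rh2, a contact that is not drawn. The system carries a single positive charge overall, and the counterion was left out. What happens to these atoms? What happens here is a carbon-hydrogen cleavage at rhodium in which a bound carboxylate takes the hydrogen. By the drawing, Rh2-C4 and H4-O6 form, and C4-H4 breaks. The origin of geometries and energies is OrbMol v2, which is a neural network potential.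

The forecaster saw the drawing, the type of step and a note on the start, and no number. It took the cationic rhodium with its plain cyclopentadienyl ring to be quite electrophilic, that ring donating less and crowding less than a permethylated one. With N5 anchoring the substrate and C4 already touching Rh2, it read the start as a preorganised side-on complex, in which O6 had only to pull H4 in a single concerted move while Rh2 took up the carbon, and it judged the climb a moderate one. The electron-rich furan and its fairly acidic hydrogen seemed to help, while the opened angles of the metallacycle and the ethyl and formamide groups resisting planarisation seemed to add a little. For the finish it weighed a strong rhodium-aryl bond against an anionic acetate turned into a weaker neutral acetic acid held on O1, and it leaned a little downhill, the strained contact being relieved. At the transition state it pictured Rh2-C4 almost formed and C4-H4 clearly stretched, with H4 about midway between C4 and O6.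

What did the calculation find for the bonds in play? Rh2-C4 moves from 2.49 Å through 2.19 Å at the top to 2.02 Å. For Rh2-C4 at the saddle the guess, 2.19 Å, equals what was computed. C4-H4 passes from 1.08 Å at the outset to 1.28 Å at the top. The guess of 1.33 Å for C4-H4 at the saddle point came out 0.05 Å too long. H4-O6 runs from 1.36 Å at the top to 0.98 Å at the finish. The angle C4-H4-O6 is 172° at the top. And the atoms that stay on the metal? Rh2-N5 goes from 2.10 Å at the outset to 2.11 Å at the top and to 2.13 Å at the finish. Rh2-O1 comes to 2.07 Å at the top, against 2.03 Å at the outset and 2.14 Å at the finish. The angle N5-Rh2-C4 is 80° at the top and 78° at the finish. OrbMol v2 aims to copy ωB97M-V/def2-TZVPD; a small network trained at that level on similar steps corrected its electronic energies. Electronic energies contain no zero-point energy, while a hydrogen moves in this step. Values are gas-phase electronic energy, measured from the starting form. The path makes a climb of 9.0 kcal/mol to the saddle point. One starting conformer lies behind the barrier. The barrier is counted from the form with a free carboxylate arm, not from the chelate. The guess of 11.0 kcal/mol for the barrier turned out 2.0 kcal/mol too high. And the finish? The second minimum sits 9.3 kcal/mol below the first. The guess for end minus start, -2.0 kcal/mol, proved 7.3 kcal/mol too high.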